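`C/[N:7]=[CH:8]/[CH:5]=[CH:3]\[O:1][C:6](=O)c1ccoc1`

N7-C6 and O1-C6 are the two bonds at issue in `C/[N:7]=[CH:8]/[CH:5]=[CH:3]\[O:1][C:6](=O)c1ccoc1>>C[N:7](/[CH:8]=[CH:5]\[CH:3]=[O:1])[C:6](=O)c1ccoc1`.

As drawn, from left to right, this step is a 1,5-shift of an acyl group from oxygen to nitrogen.

What is the molecule on the left? It is an open chain that starts from a methyl group on N7. N7 is double-bonded to C8, C8 is single-bonded to C5, C5 is double-bonded to C3, and C3 carries O1. O1 is the single-bonded oxygen of an ester. Its acyl carbon, C6, also bears the carbonyl oxygen and a furan ring, joined through a ring carbon that is not next to the ring oxygen.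

What is the molecule on the right? It is an amide at N7 and an aldehyde at C3, with C8 and C5 as the link between them.

Which bonds are new, and which are gone? N7-C6 forms and O1-C6 breaks. N7-C8 drops to a single bond, C8-C5 rises to a double bond, C5-C3 drops to a single bond, and C3-O1 rises to a double bond.

What surrounds the reacting atoms on the product side? N7 has three carbon neighbours: the methyl carbon, C8 and C6. C6 is bonded to N7, the carbonyl oxygen and the furan ring.

Both levels are run on one set of geometries, from B3LYP-D3(BJ)/def2-SVP; electronic energies in the gas phase are used throughout; by reaction energy is meant the difference between the reactant and the product, each at its lowest located minimum.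

For this step the calculation gives a reaction energy of -5.0 kcal/mol at B3LYP/def2-SVP and of -8.0 kcal/mol at B3LYP-D3(BJ)/def2-SVP; that is a shift of -3.0 kcal/mol.

Over 156 counted steps of this class, the median shift is -2.9 kcal/mol, with eight of ten between -5.6 kcal/mol and -1.0 kcal/mol; this step, one of those counted, lies inside that span.

Given a further step of the class, the estimate of the reaction energy at B3LYP-D3(BJ)/def2-SVP is the value at B3LYP/def2-SVP less 2.9 kcal/mol, usually to within 2.7 kcal/mol (how far the span above reaches from its median); that margin is on the change of level alone.

Worked on this step, -5.0 kcal/mol less 2.9 kcal/mol makes -7.9 kcal/mol; at B3LYP-D3(BJ)/def2-SVP the calculation gives -8.0 kcal/mol; the difference, 0.1 kcal/mol, is inside the margin.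

How often such an estimate holds was counted on some computed cases of the class; for further cases it may hold less often.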